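What does a first look at `c1ccc([c:5](c1/C=N/NC(c1ccccc1)=O)[O-:1])C(C)(C)C.[CH2:2](C(NC)=O)[Cl:4]>>CC(c1[c:5]([O:1][CH2:2]C(=O)NC)c(ccc1)/C=N/NC(c1ccccc1)=O)(C)C.[Cl-:4]` offer? The forecaster pictured O1 attacking C2 from the back, with Cl4 leaving on the opposite side. What happens here is an SN2 attack on an alkyl halide by an aryloxide.

What can be read off the drawing alone? The substrate carries its negative charge on O1, which is bonded to the ring carbon C5. The chloroacetamide has Cl4 on C2, and C2 is bonded to the amide carbonyl carbon. Two bonds change as drawn: O1-C2 forms and C2-Cl4 breaks. What has to be known next is how high the barrier stands and how long those two bonds are at the saddle point.

The forecaster thought the substrate would be a reluctant attacker, with its charge spread into the ring and the hydrazone arm. It expected the neighbouring carbonyl to stabilise the charge developing at the transition state. The forecaster assumed that an anion and a polar molecule would attract each other strongly. It concluded that the electronic energy of the saddle point should lie near that of the separate molecules. It reasoned that the free energy barrier would then come from the entropy lost on joining two species into one. It also reasoned that the spread charge and a good leaving group would keep the transition state balanced between the two sides. The forecaster pictured C2-Cl4 stretched from its length in the reactant and O1-C2 longer than in the final ether.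

Where do the numbers come from? OrbMol v2 (a neural network potential) gave both energies and geometries. The scale is gas-phase free energy (Grimme's treatment of low modes, 1 atm and 298 K), from the separate molecules, except where stated.

What separates the two sides? The calculation puts the balance at a reaction energy of 10.1 kcal/mol, between the isolated, relaxed molecules of both sides. And how large is the barrier? Computed from the same structures, it is a barrier of 21.5 kcal/mol. The blind guess of 13.0 kcal/mol for the barrier lay 8.5 kcal/mol too low. The path began from a single initial conformer.

What angle do the three reacting atoms make? The optimised saddle point has O1-C2-Cl4 at 171° at the saddle point. Charges and Wiberg bond orders were taken from GFN2-xTB. Which way has charge moved between the molecules? The substrate has given up charge at the transition state, and the chloroacetamide has taken up charge at the transition state.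

How far have the bonds changed? The saddle point shows O1-C2 with a bond order of 0.38 at the saddle point and C2-Cl4 with a bond order of 0.41. On the ring side of O1 it shows C5-O1 with a bond order of 1.28.

What of the length of C2-Cl4? Two structures describe it: C2-Cl4 at 1.79 Å at the path's reactant end, and C2-Cl4 at 2.30 Å at the saddle. The forecast of 2.18 Å for C2-Cl4 came out 0.12 Å too short.

And O1-C2? The corresponding pair is O1-C2 at 1.43 Å at the product end, and O1-C2 at 1.98 Å at the transition state. The forecast of 2.00 Å for O1-C2 came out 0.02 Å too long. The potential mimics ωB97M-V with def2-TZVPD. The uphill reaction energy belongs to the gas phase, where nothing solvates the small halide ion; in a polar solvent such an alkylation as a rule runs downhill.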